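`CC1([S@H+:7][Si-:2](C)C)CC1`

Two methyl groups sit on the silicon Si2, and a three-membered carbon ring sits on the sulfur S7, joined through a ring carbon that also bears a methyl group: `CC1([S@H+:7][Si-:2](C)C)CC1>>CC1([S:7][SiH:2](C)C)CC1`.

As drawn, from left to right, this step is a shift of a hydrogen from sulfur to silicon in the Lewis adduct of a silylene with a single thiol molecule, the second half of the insertion into the S-H bond, computed in the gas phase.

How are the reacting atoms drawn in the reactant? Si2 has three neighbours and a formal negative charge. S7 has three neighbours as well, namely Si2, the ring carbon and H7, and a formal positive charge.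

Which bonds change? The S7-H7 bond breaks and the Si2-H7 bond forms.

What is new in the product? Si2 bears the former H7 as its fourth substituent, S7 has two neighbours, and neither atom carries a formal charge.

Geometries from B3LYP-D3(BJ)/def2-SVP; on them electronic energies in the gas phase, barriers from the reactant at its lowest located minimum.

+0.9 kcal/mol: by so much this step's barrier moves from B3LYP-D3(BJ)/def2-SVP, 10.2 kcal/mol, to B3LYP-D3(BJ)/def2-TZVP, 11.1 kcal/mol.

In its class, 141 steps computed alike, the same change comes to +1.1 kcal/mol in the median and to between +0.3 kcal/mol and +1.5 kcal/mol in eight of ten: this step lies inside that span.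

What carries over to a next step computed alike is the barrier at B3LYP-D3(BJ)/def2-SVP plus the class's median, with an allowance of 0.8 kcal/mol, as an estimate of the barrier at B3LYP-D3(BJ)/def2-TZVP: for eight of ten or more of the counted steps the allowance was enough.

Left as it stands, this step's 10.2 kcal/mol at B3LYP-D3(BJ)/def2-SVP lies 0.9 kcal/mol from its barrier at B3LYP-D3(BJ)/def2-TZVP; after the median is added the sum, 11.3 kcal/mol, stands 0.2 kcal/mol away, within the allowance.

The 141 steps counted do not include this step.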